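The reaction is `c12c(NCc3ccccc3)nc(Cl)nc2c(n[c:4](n1)[Cl:5])NCc1ccccc1.c1[c:9]([O-:6])cccc1>>[Cl-:5].n1[c:4]([O:6][c:9]2ccccc2)nc(c2c1c(NCc1ccccc1)nc(n2)Cl)NCc1ccccc1`, in which C4-O6 forms and Cl5-C4 breaks. The forecaster reasoned that C4 was a genuinely electrophilic site between two ring nitrogens. It thought that both nitrogens could carry the incoming negative charge. The second ring with its remaining chlorine was thought to add further electron withdrawal. The forecaster argued that the two benzylamino groups would lessen that electrophilicity by donating electron density. Phenoxide should be a soft, delocalised and fairly weak nucleophile, and chloride should be a good leaving group. The forecaster concluded that there would be no deep addition intermediate. It pictured a single displacement at C4. It expected C4-O6 in the transition state to be largely formed but long. Cl5-C4 should be moderately stretched beyond its normal length. The forecaster argued that the anion would bind strongly to the neutral substrate through its amino hydrogens. That binding would be partly given up as O6 moved over to C4. Reorganisation should add a further cost, while the electron-poor ring should offset some of it. The forecaster concluded that this loss of binding and the amino donation would raise the barrier.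

As drawn, the step is an attack of an anion on an aromatic carbon that carries a halogen. Structures and energies were computed with OrbMol v2, a neural network potential. For all that comes next, the scale is gas-phase free energy (298 K, 1 atm, low modes treated after Grimme), from the two partners' complex. For the bonds, GFN2-xTB provided the Wiberg bond orders and the charges. The calculated height of the step is a barrier of 13.9 kcal/mol. The blind guess of 18.0 kcal/mol for the barrier lies 4.1 kcal/mol over the calculated value. For the step as a whole, the computation shows a reaction energy of -22.4 kcal/mol from start to end of the path, with the products together as one complex. The new bond shows C4-O6 measuring 1.80 Å at the saddle. The forecast of 1.88 Å for C4-O6 is 0.08 Å longer than the calculated value. The same structure has a bond order of 0.48 for C4-O6, and the neighbouring bond in the phenoxide has a bond order of 1.17 for C9-O6. The product carries C4-O6 measuring 1.36 Å at the product end. Between the two partners, the phenoxide has given up electron density at the saddle point, and the substrate has taken up electron density at the transition state. The bond to the leaving chlorine carries a bond order of 0.90 for Cl5-C4 in the transition structure. Its length appears as a Cl5-C4 distance of 1.75 Å at the reactant end, beside Cl5-C4 of length 1.78 Å in the transition state. The guess of 2.08 Å for Cl5-C4 is 0.30 Å longer than the calculated value. The start is one located arrangement of the partners, in one conformer, which need not be the lowest. The potential was fitted to ωB97M-V/def2-TZVPD. To match DFT on similar steps, the energy of the saddle point was lowered by three tenths of a kcal/mol.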